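`N#C[C:4]1(C#N)[CH2:1][N:5]1c1ccc(-c2ccccc2)cc1`

Take the bonds C4-C1 and N5-C1 in `N#C[C:4]1(C#N)[CH2:1][N:5]1c1ccc(-c2ccccc2)cc1>>N#C[C-:4](C#N)[N+:5](c1ccc(-c2ccccc2)cc1)=[CH2:1]`: what has to happen to them? C4-C1 breaks. N5-C1 stays between the same two atoms and rises to a double bond. No bond between two separate atoms has to be made.

Now look at what surrounds those bonds. The reactant has a ring of three atoms, C1, C4 and N5. C4 carries both cyano groups, C1 is a methylene group, and N5 carries the biphenyl group. Where do those groups end up? Each stays on its own atom. The ring is gone, and you are left with an open chain of C1, N5 and C4, with a positive formal charge on N5 and a negative one on C4.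

The step drawn here, read from left to right, is a ring opening of an aziridine to an azomethine ylide.

Where was the geometry found? The saddle point and the minima on both sides were optimised at B3LYP-D3(BJ)/def2-SVP in gas phase, and every other level you meet here is a single point on those geometries. That leaves you two questions. How far does the barrier differ from level to level? And what does the reaction energy come to at each level?

Before any number, here is the convention: energies are given in electronic energy at B3LYP-D3(BJ)/def2-SVP in the gas phase, unless something else is named, and a barrier is counted from the reactant at its lowest located minimum.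

Begin with the shifts, and change the basis set alone. Going from B3LYP-D3(BJ)/def2-SVP to B3LYP-D3(BJ)/6-31G(d)//B3LYP-D3(BJ)/def2-SVP, in electronic energy in the gas phase, raises the barrier, counted from the reactant at its lowest located minimum, by 1.5 kcal/mol.

Next, change the functional as well as the basis set, taking one basis set at a time. Going from B3LYP-D3(BJ)/def2-SVP to ωB97X-D/6-311+G(d,p)//B3LYP-D3(BJ)/def2-SVP, in electronic energy in the gas phase, raises the barrier, counted from the reactant at its lowest located minimum, by 6.2 kcal/mol. Now for the last of the levels. Going from B3LYP-D3(BJ)/def2-SVP to ωB97X-D/def2-TZVP//B3LYP-D3(BJ)/def2-SVP, in electronic energy in the gas phase, raises the barrier, counted from the reactant at its lowest located minimum, by 6.4 kcal/mol.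

What are the barriers themselves? On the geometries optimised at B3LYP-D3(BJ)/def2-SVP, the saddle point's and those of the minima on both sides, the barrier in electronic energy above the reactant at its lowest located minimum in the gas phase comes to 24.2 kcal/mol at B3LYP-D3(BJ)/def2-SVP, 25.7 kcal/mol at B3LYP-D3(BJ)/6-31G(d), 30.4 kcal/mol at ωB97X-D/6-311+G(d,p) and 30.6 kcal/mol at ωB97X-D/def2-TZVP.

Now turn to the two ends of the step, the reactant and the open product, each relaxed on its own. At the level of the geometry, the calculation arrives at a reaction energy in electronic energy between the separate, relaxed molecules of the two sides at B3LYP-D3(BJ)/def2-SVP in the gas phase that comes to -1.8 kcal/mol. With the basis set changed, you have a reaction energy in electronic energy between the separate, relaxed molecules of the two sides at B3LYP-D3(BJ)/6-31G(d)//B3LYP-D3(BJ)/def2-SVP in the gas phase that comes to -0.4 kcal/mol. The third level brings a reaction energy in electronic energy between the separate, relaxed molecules of the two sides at ωB97X-D/6-311+G(d,p)//B3LYP-D3(BJ)/def2-SVP in the gas phase that comes to 4.8 kcal/mol. The fourth closes the series with a reaction energy in electronic energy between the separate, relaxed molecules of the two sides at ωB97X-D/def2-TZVP//B3LYP-D3(BJ)/def2-SVP in the gas phase that comes to 4.6 kcal/mol.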